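Start with what the forecaster could see, and what it could not. It had the structures, the bonds that change, the level and the medium, and it had no number from the calculation. You get the same view. Read the step with me: `C1(N([c:2]2[cH:7][cH:5]c3CCCc3c2)N=C(/C1=C(/NNC(=O)N1CCc2c1ccc(c2)C(=O)O)C)C)=O.[CH3:6]>>[C@H:7]1([C:2](=CC2=C(CCC2)[CH:5]1)N1N=C(C)/C(=C(/NNC(=O)N2CCc3c2ccc(c3)C(=O)O)C)C1=O)[CH3:6]`. As drawn, the step is an attack of a small carbon radical on a ring carbon of a six-membered aromatic ring.

What do you see? C2 carries a nitrogen of the five-membered ring, and C7, its neighbour in the six-membered aromatic ring, bears a hydrogen. The methyl carbon C6 adds to C7, so C7-C6 forms. In the drawn product C7 holds C6 and its hydrogen, and the odd electron is drawn on C5. The ring bonds C7-C5 and C2-C7 each drop to a single bond.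

What should all this cost? The forecaster reasoned that the new carbon-carbon bond would offset what the ring would give up. Attack at C7 should send spin density onto C2, and the forecaster expected extra stabilisation from that nitrogen neighbour. The alkyl ring fusion should help slightly. The forecaster argued that contact between the methyl radical and this large substrate would lower the transition state a little. The forecaster concluded that the barrier would lie a little below that of benzene.

And the forming bond? It reasoned that this addition should have an early transition state. The forming C7-C6 bond should be long there, and the forecaster judged that the slight activation of this ring would change that distance little.

Now the calculation. Both geometries and energies were produced by a neural network potential named OrbMol v2. Gas-phase electronic energy is meant, counted from the isolated molecules.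

How high is the climb, then? The step has an 8.0 kcal/mol barrier. The blind guess of 7.5 kcal/mol for the barrier ended up 0.5 kcal/mol too low. The step also comes with a reaction energy that comes to -17.7 kcal/mol between the separate, relaxed molecules of the two sides. The path was followed from one starting conformer.

Next, set the three pictures of the ring side by side. For the ring bond on the C5 side, you read a C7-C5 distance of 1.39 Å at the reactant end of the path, a C7-C5 distance of 1.41 Å in the transition structure and a C7-C5 distance of 1.50 Å at the path's product end. For the ring bond on the C2 side, you read a C2-C7 distance of 1.39 Å at the reactant end, a C2-C7 distance of 1.42 Å at the transition state and a C2-C7 distance of 1.51 Å at the product end of the path.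

What remains? The bond that forms, where the optimised structures show C7-C6 measuring 1.54 Å at the path's product end and a C7-C6 distance of 2.20 Å at the saddle. The forecast of 2.30 Å for C7-C6 was 0.10 Å too long. The potential mimics ωB97M-V with def2-TZVPD. A correction fitted to DFT on similar steps raised the energy of the separated reactants by four tenths of a kcal/mol.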